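Question: for the addition of `[CH:2]#[N+:6][O-:1]` to `COC(=O)[C:8]#[C:7]C(C)(C)C`, what does each change of level do to the barrier, and how high is the barrier at each level?

At the saddle point the reacting atoms form a ring of five: O1, N6, C2, C8 and C7. Three of them, O1, N6 and C2, come from `[CH:2]#[N+:6][O-:1]`, where the chain carries a formal negative charge on O1 and a formal positive charge on N6. The other two, C8 and C7, are the carbons of the triple bond in `COC(=O)[C:8]#[C:7]C(C)(C)C`. C8 bears the methyl ester group and C7 bears the tert-butyl group. Two bonds form: C2-C8 is a new bond at the ester-bearing carbon, and O1-C7 is a new bond at the carbon that holds the tert-butyl group. Inside the first molecule the triple bond drawn between C2 and N6 gives up bond order, and so does the triple bond drawn between C8 and C7 in the alkyne. The product is `COC(=O)[c:8]1[cH:2][n:6][o:1][c:7]1C(C)(C)C`, an isoxazole with the ester group next to the ring carbon that keeps its hydrogen, and with the tert-butyl group next to the ring oxygen.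

The saddle point and the minima on both sides were optimised at B3LYP-D3(BJ)/def2-SVP in the gas phase, and every other level is a single point on those structures. Here an energy is needed, and the convention is this: energies are given in electronic energy at B3LYP-D3(BJ)/def2-SVP in the gas phase, unless something else is named, and a barrier is counted from the separated molecules.

What does the dispersion term contribute within the same method and basis set? In the calculation, at B3LYP-D3(BJ)/def2-SVP, in electronic energy, the D3(BJ) dispersion term lowers the barrier, counted from the separated molecules, by 6.3 kcal/mol.

What follows when the basis set alone is exchanged? Here going from B3LYP-D3(BJ)/def2-SVP to B3LYP-D3(BJ)/def2-TZVP//B3LYP-D3(BJ)/def2-SVP, in electronic energy in the gas phase, raises the barrier, counted from the separated molecules, by 3.3 kcal/mol.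

Next come the three remaining levels, taken by name. For the Minnesota level, going from B3LYP-D3(BJ)/def2-SVP to M06-2X/6-31G(d)//B3LYP-D3(BJ)/def2-SVP, in electronic energy in the gas phase, raises the barrier, counted from the separated molecules, by 2.9 kcal/mol. For the range-separated level with the geometry's own basis set, going from B3LYP-D3(BJ)/def2-SVP to ωB97X-D/def2-SVP//B3LYP-D3(BJ)/def2-SVP, in electronic energy in the gas phase, raises the barrier, counted from the separated molecules, by 4.1 kcal/mol. For the remaining level, going from B3LYP-D3(BJ)/def2-SVP to ωB97M-V/def2-TZVP//B3LYP-D3(BJ)/def2-SVP, in electronic energy in the gas phase, raises the barrier, counted from the separated molecules, by 4.8 kcal/mol.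

How high, then, is the barrier itself at each level? Computed on the structures described, the barrier in electronic energy above the separated molecules in the gas phase, always with the saddle point and the minima on both sides as optimised at B3LYP-D3(BJ)/def2-SVP, comes to 8.4 kcal/mol at B3LYP-D3(BJ)/def2-SVP, 14.7 kcal/mol at B3LYP/def2-SVP, 11.7 kcal/mol at B3LYP-D3(BJ)/def2-TZVP, 11.2 kcal/mol at M06-2X/6-31G(d), 13.2 kcal/mol at ωB97M-V/def2-TZVP and 12.5 kcal/mol at ωB97X-D/def2-SVP.

How much energy does the ring closure set free? The geometry's own level yields a -88.0 kcal/mol reaction energy in electronic energy between the separate, relaxed molecules of the two sides at B3LYP-D3(BJ)/def2-SVP in the gas phase. With the dispersion term left out, the result is a -80.8 kcal/mol reaction energy in electronic energy between the separate, relaxed molecules of the two sides at B3LYP/def2-SVP//B3LYP-D3(BJ)/def2-SVP in the gas phase. The triple-zeta single point has a -80.6 kcal/mol reaction energy in electronic energy between the separate, relaxed molecules of the two sides at B3LYP-D3(BJ)/def2-TZVP//B3LYP-D3(BJ)/def2-SVP in the gas phase. For the other three levels the calculation finds a -96.1 kcal/mol reaction energy in electronic energy between the separate, relaxed molecules of the two sides at M06-2X/6-31G(d)//B3LYP-D3(BJ)/def2-SVP in the gas phase, a -93.9 kcal/mol reaction energy in electronic energy between the separate, relaxed molecules of the two sides at ωB97X-D/def2-SVP//B3LYP-D3(BJ)/def2-SVP in the gas phase and a -90.1 kcal/mol reaction energy in electronic energy between the separate, relaxed molecules of the two sides at ωB97M-V/def2-TZVP//B3LYP-D3(BJ)/def2-SVP in the gas phase.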